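What can be trusted before any calculation is the drawing. `C[Si](C)(C)[c:3]1o[cH:4][cH:5][cH:7]1.FC(F)[CH:2]=[O:8]>>C[Si](C)(C)[C@:3]12O[C@H:4]([CH:5]=[CH:7]1)[C@@H:2](C(F)F)[O:8]2` is the trimethylsilyl member: a furan with the trimethylsilyl group on C3, and an aldehyde whose carbonyl carbon C2 carries a difluoromethyl group. The ethyl member, `CC[c:3]1o[cH:4][cH:5][cH:7]1.FC(F)[CH:2]=[O:8]>>CC[C@@:3]12O[C@@H:4]([CH:5]=[CH:7]1)[C@H:2](C(F)F)[O:8]2`, has an ethyl group on C3 and differs in nothing else. In the furan, C3 and C4 are both bonded to the ring oxygen, and C4 bears a hydrogen. Two bonds form, C4-C2 and C3-O8, so the varied group stands on an atom that gains a bond. Meanwhile C2-O8 drops to a single bond, C4-C5 and C7-C3 drop to single bonds, and C5-C7 rises to a double bond.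

What should a change on C3 do? The forecaster reasoned that positive charge would gather on C3 in the transition state. An ethyl group should support that charge and leave O8 an open approach. A silicon bound directly to C3 should be a poor support, and the three methyls of the trimethylsilyl group should stand in the way of O8. The forecaster expected the ethyl member to have the lower barrier, and it guessed a size for the gap as well.

The setting, unless another is named: electronic energy, ωB97M-V/def2-TZVP//B3LYP-D3(BJ)/def2-SVP, the gas phase, with a barrier measured from the separated molecules. First the order of the two members: the blind forecast that the ethyl member would have the lower barrier holds: the barrier in electronic energy above the separated molecules at ωB97M-V/def2-TZVP//B3LYP-D3(BJ)/def2-SVP in the gas phase for the trimethylsilyl member, 15.5 kcal/mol, is higher than that for the ethyl member, 14.3 kcal/mol. The blind forecast of 2.0 kcal/mol for the gap by which the ethyl member would lie below the other, both barriers taken in electronic energy above the separated molecules at ωB97M-V/def2-TZVP//B3LYP-D3(BJ)/def2-SVP in the gas phase, came out 0.8 kcal/mol too large, which counts as a hit. Between the two members, the barrier in electronic energy above the separated molecules at ωB97M-V/def2-TZVP//B3LYP-D3(BJ)/def2-SVP in the gas phase of the trimethylsilyl member lies 1.2 kcal/mol above that of the ethyl member.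

An energy gap says nothing yet about the structures at the saddle point, and a sceptic asks to see them. For those, by bond order is meant the Wiberg bond order in the IAO basis, by charge the IAO charge, at B3LYP-D3(BJ)/def2-SVP. The varied group stands on C3. How far has C3-O8 come in each member, and what sits on C4, C2 and O8? The two members are about the same in the share of its change in bond order that C3-O8 has made, the charge on C4, the charge on C2 and the charge on O8, all at the transition state.

What of C4-C2, the bond forming at the carbon on the other side of the ring oxygen? The share of its change in bond order that C4-C2 has made at the transition state of the trimethylsilyl member, 70%, is larger than that at the transition state of the ethyl member, 62%. Within each member, which bond is further along? At the transition state of the ethyl member, C3-O8 is less advanced than C4-C2, and C4-C2 is further along than C3-O8 at the transition state of the trimethylsilyl member.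

And the atom that carries the group? The charge on C3 at the transition state of the ethyl member, 0.32 e, is more positive than that at the transition state of the trimethylsilyl member, 0.04 e. Where on the path do the saddle points sit? The transition state is central in both members. Where does the step end? The reaction energy in electronic energy between the separate, relaxed molecules of the two sides at ωB97M-V/def2-TZVP//B3LYP-D3(BJ)/def2-SVP in the gas phase for the ethyl member, -8.3 kcal/mol, is lower than that for the trimethylsilyl member, -1.9 kcal/mol.

One last question remains: what do the two barriers look like with the method behind the geometries? The barrier in electronic energy above the separated molecules at B3LYP-D3(BJ)/def2-SVP in the gas phase for the ethyl member, 12.1 kcal/mol, and that for the trimethylsilyl member, 12.4 kcal/mol, are about the same.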